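`Fc1ccccc1[C:2]#[N+:9][S-:4].CC[C:5]#[CH:8]`

Two new bonds to make and none to break outright: C2-C8 forms and S4-C5 forms, while C2-N9 and C8-C5 go down in bond order, each drawn triple in its reactant and as a ring bond in the product. The whole change as drawn: `Fc1ccccc1[C:2]#[N+:9][S-:4].CC[C:5]#[CH:8]>>CC[c:5]1[s:4][n:9][c:2](-c2ccccc2F)[cH:8]1`.

One reactant is `Fc1ccccc1[C:2]#[N+:9][S-:4]`. Reading along it: a benzene ring carries fluorine on one carbon and C2 on the neighbouring ring carbon, so the fluorine sits next to the point of attachment. C2 is triple-bonded to N9, and N9 is singly bonded to S4. N9 has a formal plus charge and S4 a formal minus charge. That makes a chain of three atoms, with C2 at one end and S4 at the other, and the fluorophenyl group sitting directly on the C2 end.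

The other reactant is `CC[C:5]#[CH:8]`, a chain of four carbons with its triple bond at the end. C8 is the terminal carbon and carries a hydrogen. C5 is the inner carbon of the triple bond and carries the ethyl group. Neither of the two carbons has any other substituent.

The product is `CC[c:5]1[s:4][n:9][c:2](-c2ccccc2F)[cH:8]1`, a five-membered ring made of one sulfur, one nitrogen and three carbons, with no formal charges left. Going round it: S4, N9, C2, C8, C5, and back to S4. S4 stays bonded to N9, all three atoms of the chain end up in the ring, and both carbons of the triple bond do too. The fluorophenyl group stays on C2, next to N9. The ethyl group stays on C5, next to S4. C8 keeps its hydrogen and stands between the two substituted carbons.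

As drawn, this reaction is a 1,3-dipolar cycloaddition of a nitrile sulfide to an alkyne; a card of that class is counted over 41 such reactions that we have computed ourselves, each with a path that joins its two ends; all of them are computed here along the path that bonds the substituted carbon of the alkyne to the sulfur end of the dipole, and pair a nitrile sulfide with a terminal alkyne. The level is ωB97M-V/def2-TZVP//B3LYP-D3(BJ)/def2-SVP in the gas phase, the energies are electronic, and a barrier counts from the separated molecules. On the card the middle eight tenths of the barriers run from 5.6 kcal/mol to 11.5 kcal/mol, around a median of 8.4 kcal/mol. With each member left out in turn, the median of the others misses its barrier by 1.9 kcal/mol on the mean and comes within two kcal/mol for 44% of them. For this reaction the estimate, the median of the other members, is 8.4 kcal/mol. The calculation gives a barrier of 11.2 kcal/mol. Among the card's barriers this one lies inside the span that holds eight of ten. The estimate came out 2.8 kcal/mol too low, a miss larger than the card's mean error of 1.9 kcal/mol. At the saddle point, C2-C8 measures 2.16 Å to 2.36 Å in eight of ten of the card's reactions, 2.24 Å by the card's estimate and 2.25 Å in the calculation; S4-C5 measures 2.71 Å to 3.32 Å in eight of ten of the card's reactions, 2.85 Å by the card's estimate and 2.81 Å in the calculation. As judged by how far its bonds have changed, the saddle point is early.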